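`CC(=O)[C:5]#[N+:7][S-:4].Fc1cccc([CH:9]=[O:1])c1`

Bonds C5-C9 and S4-O1 have to be made in `CC(=O)[C:5]#[N+:7][S-:4].Fc1cccc([CH:9]=[O:1])c1>>CC(=O)[C:5]1=[N:7][S:4][O:1][C@H:9]1c1cccc(F)c1`, and nothing drawn there breaks outright. The step drawn here, read from left to right, is a 1,3-dipolar cycloaddition of a nitrile sulfide to a carbonyl group. This way round is one of two ways in which these two partners could add; calculation alone does not settle which way such partners take in an experiment.

What is the nitrile sulfide? It is `CC(=O)[C:5]#[N+:7][S-:4]`, a chain of three atoms: C5, N7 and S4. C5 is triply bonded to N7, N7 carries the formal positive charge, and S4, at one end of the chain, carries the formal negative charge. C5, at the other end, bears an acetyl group.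

What is the carbonyl partner? It is `[O:1]=[CH:9]c1cccc(F)c1`, an aromatic aldehyde. Its carbonyl carbon C9 is doubly bonded to O1 and carries one hydrogen and a benzene ring, and that ring has a fluorine meta to C9.

Which end of the chain meets which end of the carbonyl group? The carbon end, C5, joins the carbonyl carbon C9. The sulfur end, S4, joins the carbonyl oxygen O1.

What becomes of the multiple bonds? The triple bond C5-N7 ends as a double bond, and C9-O1 drops to a single bond. The formal charges on N7 and S4 are gone.

What is new in `CC(=O)[C:5]1=[N:7][S:4][O:1][C@H:9]1c1cccc(F)c1`? It has a five-membered ring of C5, N7, S4, O1 and C9. S4 now bears N7 and O1. C9 now bears C5 and O1 beside its hydrogen and the fluorinated ring, and it is a stereocentre, drawn with one configuration.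

Electronic energies in the gas phase, barriers from the separated molecules; both levels on geometries from B3LYP-D3(BJ)/def2-SVP. From B3LYP/def2-SVP to B3LYP-D3(BJ)/def2-SVP this step's barrier goes from 18.5 kcal/mol to 9.9 kcal/mol: by -8.6 kcal/mol. The moves of 52 steps computed alike in its class have the median -7.7 kcal/mol; the middle eight tenths reach from -9.1 kcal/mol to -6.0 kcal/mol: this step lies inside that span. For a next step computed alike, put the B3LYP-D3(BJ)/def2-SVP barrier at the B3LYP/def2-SVP barrier plus the class's median, allowance 1.7 kcal/mol: the sum lay that near in eight of ten or more of the steps counted. With no median added, this step's two barriers, 18.5 kcal/mol and 9.9 kcal/mol, are 8.6 kcal/mol apart; the sum with the median is 10.8 kcal/mol, 0.9 kcal/mol the distance left: within the allowance. The 52 steps counted do not include this step.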